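The bonds to be made and broken carry the labels of the reaction `CC(=O)N/[CH:1]=[CH:8]/[CH:7]=[CH:4]\[CH:2]=[CH2:6]>>CC(=O)N[C@H:1]1[CH2:6][CH:2]=[CH:4][CH:7]=[CH:8]1`. The step drawn here, read from left to right, is a 6 pi electrocyclic ring closure. One bond has to be made, C6-C1, and no bond is broken outright. The reactant is an open-chain triene of six carbons, which run along the chain as C1, C8, C7, C4, C2 and C6, with the double bonds C8-C1, C4-C7 and C6-C2 alternating with the single bonds C7-C8 and C2-C4. C6 is a terminal methylene carbon bearing two hydrogens. C1, at the opposite end of the chain, bears one hydrogen and an acetamido group, attached through its nitrogen; that nitrogen carries one hydrogen and the acetyl group. Each of the four inner carbons, C8, C7, C4 and C2, bears one hydrogen and no other substituent. The central double bond C4-C7 is drawn cis, with C2 and C8 on the same side of it. The double bond C8-C1 is drawn trans, with the nitrogen on C1 opposite C7. C6-C1 forms and closes a six-membered carbon ring. C6-C2, C4-C7 and C8-C1 each drop to a single bond, and C2-C4 and C7-C8 each rise to a double bond. The product is a cyclohexadiene in which C6 is a ring methylene carbon and C1 is a stereocentre, drawn as one enantiomer, bearing hydrogen, the acetamido nitrogen, C6 and C8. Counted from the reactant at its lowest located minimum: electronic energies, gas phase, geometries from B3LYP-D3(BJ)/def2-SVP throughout. This step's barrier reads 29.5 kcal/mol at B3LYP/def2-SVP and 26.6 kcal/mol at B3LYP-D3(BJ)/def2-SVP, a move by -2.9 kcal/mol. Among the 171 steps of its class computed alike the median move is -1.5 kcal/mol; between -3.3 kcal/mol and -1.0 kcal/mol lie eight of ten: this step lies inside that span. Add the class's median to a barrier at B3LYP/def2-SVP: in eight of ten or more of these steps the sum lay within 1.8 kcal/mol of the barrier at B3LYP-D3(BJ)/def2-SVP; on a next step of the class allow for as much. For this step too the sum came within the allowance: 28.0 kcal/mol, 1.4 kcal/mol from its barrier at B3LYP-D3(BJ)/def2-SVP.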